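We start from the board: `CCC[C:7](=[C:8]=[O:10])[C:1](C)=[O:9].[CH:2]#[CH:3]>>CCC[c:7]1[c:8](=[O:10])[cH:3][cH:2][o:9][c:1]1C`. C7 carries a propyl group and is joined to both C1 and C8. C1 bears a methyl group and the carbonyl oxygen O9, and C8 is the central carbon of the ketene, with O10 on it. Across from them stands acetylene, C2 and C3, each with one hydrogen. New bonds have to form at O9-C2 and C8-C3. The product as drawn holds a six-membered ring with an exocyclic carbonyl.

As drawn, from left to right, this step is a [4+2] cycloaddition of an alpha-oxoketene with an alkyne to a 4H-pyran-4-one.

What would one expect from these structures? The forecaster reasoned that C8 should be strongly electrophilic. It reasoned that acetylene would bring no donor or acceptor group and little charge complementarity. The forecaster judged that the propyl and methyl groups would help only slightly. It argued that the cumulated system should still make this ketene a reactive partner. The forecaster reasoned that two new sigma bonds would replace the acetylene pi bond and the ketene carbon-carbon pi bond. It thought the change from a cumulene to an ordinary conjugated carbonyl should release energy, and it expected delocalisation in the conjugated ring to add to that.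

Now we need numbers, and energies are given in electronic energy at ωB97M-V/def2-TZVP//B3LYP-D3(BJ)/def2-SVP in the gas phase, unless something else is named, and a barrier is counted from the separated molecules. The calculation finds a barrier in electronic energy above the separated molecules at ωB97M-V/def2-TZVP//B3LYP-D3(BJ)/def2-SVP in the gas phase that comes to 25.0 kcal/mol. The blind forecast of 26.0 kcal/mol for the barrier in electronic energy above the separated molecules at ωB97M-V/def2-TZVP//B3LYP-D3(BJ)/def2-SVP in the gas phase lies 1.0 kcal/mol over the calculated value and counts as a hit.

Let us walk through the kinds of energy. With zero-point energy we write a barrier in electronic energy with zero-point energy above the separated molecules at ωB97M-V/def2-TZVP//B3LYP-D3(BJ)/def2-SVP in the gas phase that comes to 26.4 kcal/mol. Enthalpy brings a barrier in enthalpy above the separated molecules at ωB97M-V/def2-TZVP//B3LYP-D3(BJ)/def2-SVP in the gas phase that comes to 25.2 kcal/mol. Harmonic free energy brings a barrier in free energy (harmonic, 1 atm) above the separated molecules at ωB97M-V/def2-TZVP//B3LYP-D3(BJ)/def2-SVP in the gas phase that comes to 37.7 kcal/mol.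

The treatment of low modes after Grimme places each vibration's entropy between that of a harmonic oscillator and that of a free rotor, the softer the vibration the closer to the rotor, while zero-point energy and enthalpy stay harmonic.

Treated that way, the saddle point carries a barrier in free energy (low modes after Grimme, 1 atm) above the separated molecules at ωB97M-V/def2-TZVP//B3LYP-D3(BJ)/def2-SVP in the gas phase that comes to 37.2 kcal/mol. Changing the standard state, we write a barrier in free energy (harmonic, 1 M) above the separated molecules at ωB97M-V/def2-TZVP//B3LYP-D3(BJ)/def2-SVP in the gas phase that comes to 35.8 kcal/mol. The same change with the low modes treated gives a barrier in free energy (low modes after Grimme, 1 M) above the separated molecules at ωB97M-V/def2-TZVP//B3LYP-D3(BJ)/def2-SVP in the gas phase that comes to 35.3 kcal/mol.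

Keeping the geometries, we go through the levels, and the barrier in electronic energy above the separated molecules in the gas phase, always with the saddle point and the minima on both sides as optimised at B3LYP-D3(BJ)/def2-SVP, comes to 18.2 kcal/mol at B3LYP-D3(BJ)/def2-SVP, 25.3 kcal/mol at M06-2X/6-311+G(d,p), 26.2 kcal/mol at M06-2X/def2-TZVP and 25.0 kcal/mol at ωB97M-V/def2-TZVP. Set against B3LYP-D3(BJ)/def2-SVP, M06-2X/6-311+G(d,p)//B3LYP-D3(BJ)/def2-SVP raises the barrier, counted from the separated molecules, by 7.1 kcal/mol, both in electronic energy in the gas phase. Beside that, set against B3LYP-D3(BJ)/def2-SVP, M06-2X/def2-TZVP//B3LYP-D3(BJ)/def2-SVP raises the barrier, counted from the separated molecules, by 8.0 kcal/mol, both in electronic energy in the gas phase.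

Continuum media come at the end of this walk. For acetonitrile, going from the gas phase to a conductor-like polarizable continuum model of acetonitrile at B3LYP-D3(BJ)/def2-SVP, in electronic energy, raises the barrier, counted from the separated molecules, by 2.7 kcal/mol. Likewise, going from the gas phase to the SMD (solvation model based on density) continuum model of acetonitrile at B3LYP-D3(BJ)/def2-SVP, in electronic energy, raises the barrier, counted from the separated molecules, by 2.3 kcal/mol. For toluene, going from the gas phase to a conductor-like polarizable continuum model of toluene at B3LYP-D3(BJ)/def2-SVP, in electronic energy, raises the barrier, counted from the separated molecules, by 1.5 kcal/mol. Likewise, going from the gas phase to the SMD (solvation model based on density) continuum model of toluene at B3LYP-D3(BJ)/def2-SVP, in electronic energy, raises the barrier, counted from the separated molecules, by 1.2 kcal/mol.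

Where does the step lead? The path closes with a reaction energy in electronic energy between the minima at the two ends of the path at ωB97M-V/def2-TZVP//B3LYP-D3(BJ)/def2-SVP in the gas phase that comes to -57.3 kcal/mol. The board also carries a reaction energy in electronic energy between the minima at the two ends of the path at B3LYP-D3(BJ)/def2-SVP in the gas phase that comes to -62.8 kcal/mol. We finish with a reaction energy in electronic energy between the separate, relaxed molecules of the two sides at ωB97M-V/def2-TZVP//B3LYP-D3(BJ)/def2-SVP in the gas phase that comes to -59.0 kcal/mol. The blind forecast of -65.0 kcal/mol for the reaction energy in electronic energy between the separate, relaxed molecules of the two sides at ωB97M-V/def2-TZVP//B3LYP-D3(BJ)/def2-SVP in the gas phase lies 6.0 kcal/mol under the calculated value.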